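Question: for the step `C[Si](C)(C)[C:3](C)=[C:9]=O.FC(F)[CH:5]=[O:6]>>C[Si](C)(C)[C@:3]1(C)[C:9](=O)[O:6][C@H:5]1C(F)F`, which bonds change, and how high is the barrier that the calculation assigns to it?

On the ketene side, C3 carries a methyl group and a trimethylsilyl group, and it is doubly bonded to C9. C9 has no substituent of its own: it stands between C3 and the ketene oxygen, with a double bond to each. On the aldehyde side, C5 carries one hydrogen and a difluoromethyl group, and it is doubly bonded to O6. Neither molecule bears a formal charge, and neither does the product.

Now compare these atoms with the drawn product. It is a lactone with a four-membered ring of three carbons and one oxygen. Going round that ring, one meets C3, C9, O6 and C5, and the path closes back at C3. C3 is now bonded to four groups: the methyl group, the trimethylsilyl group, C9 and C5. C5 is also bonded to four groups: its hydrogen, the difluoromethyl group, O6 and C3. C9 keeps the former ketene oxygen as a carbonyl oxygen and has gained a single bond to O6, which now links C9 to C5.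

The bookkeeping is short. C3-C5 forms and C9-O6 forms, so two new bonds appear. C3-C9 drops to a single bond, and C5-O6 drops to a single bond. Nothing leaves: every atom of the two starting molecules is present in the product, and the methyl, trimethylsilyl and difluoromethyl groups stay on the carbons that carried them. The product as drawn has defined stereocentres at C3 and C5.

How high is the barrier of this step?

Energies are electronic, at B3LYP-D3(BJ)/def2-SVP; the barrier is counted from the complex of the two partners; each number in a solvent rests on single points at the gas-phase geometries and is set against the gas phase; 0.5 kcal/mol or less counts as about the same.

For this step the calculation finds a barrier of 30.0 kcal/mol in the gas phase.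

In acetonitrile the conductor-like model lowers the barrier by 3.3 kcal/mol and SMD lowers it by 3.3 kcal/mol.

In toluene the conductor-like model lowers the barrier by 1.8 kcal/mol and SMD lowers it by 1.5 kcal/mol.

Of the two solvents in the conductor-like model, acetonitrile gives the lower barrier, by 1.5 kcal/mol.

The charges are IAO charges.

The labelled atoms are C3 and C9 of the ketene and C5 and O6 of the aldehyde, and at them C3-C5 forms, C9-O6 forms, C3-C9 drops to a single bond and C5-O6 drops to a single bond.

At the transition state the labelled atoms bear 0.20 e more charge, signs aside, than at the reactant end of the path.

Of every 100 steps computed alike whose labelled atoms bear over 0.10 e more charge, signs aside, at the transition state, acetonitrile in the conductor-like model lowers the barrier in 71, leaves it about the same in 20 and raises it in 9: this step is one of the 71 with the lower barrier; in SMD acetonitrile lowers this step's barrier.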